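I start with what is drawn. The two reactants are `Br[C@@H:8]1[CH2:2][C:7](c2ccccc2)=[N:9]1`, the bromo member, and `FC(F)(F)O[C@H:8]1[CH2:2][C:7](c2ccccc2)=[N:9]1`, the trifluoromethoxy member. Each is a ring of four atoms. C7 carries the phenyl group and a double bond to N9. C2 is a methylene group between C7 and C8. The one change sits on C8: bromine in one member, the trifluoromethoxy group in the other.

Now the bonds. C2-C8 breaks. C2-C7 rises to a double bond. N9-C8 rises to a double bond. C7-N9 drops to a single bond. C8 is one end of the bond that breaks. I note that the group that varies stands on a reacting atom itself.

The forecaster reasoned that a stretching C2-C8 bond would leave C8 short of electrons. It reasoned that a group on C8 with lone pairs to give into that empty orbital should lower the barrier. It judged that the oxygen would be a better donor than bromine, even with the trifluoromethyl group attached. It thought that the lone pairs of bromine would overlap poorly with carbon. It expected the trifluoromethoxy member to have the lower barrier, by a moderate gap.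

Energies are given in electronic energy at ωB97M-V/def2-TZVP//B3LYP-D3(BJ)/def2-SVP in the gas phase, unless something else is named, and a barrier is counted from the reactant at its lowest located minimum. The blind forecast that the trifluoromethoxy member would have the lower barrier holds: the barrier in electronic energy above the reactant at its lowest located minimum at ωB97M-V/def2-TZVP//B3LYP-D3(BJ)/def2-SVP in the gas phase for the trifluoromethoxy member, 30.6 kcal/mol, is lower than that for the bromo member, 34.4 kcal/mol. As for the size, the blind forecast of 3.0 kcal/mol for the gap by which the trifluoromethoxy member would lie below the other, both barriers taken in electronic energy above the reactant at its lowest located minimum at ωB97M-V/def2-TZVP//B3LYP-D3(BJ)/def2-SVP in the gas phase, came out 0.8 kcal/mol too small, which counts as a hit. The barrier in electronic energy above the reactant at its lowest located minimum at ωB97M-V/def2-TZVP//B3LYP-D3(BJ)/def2-SVP in the gas phase of the bromo member lies 3.8 kcal/mol above that of the trifluoromethoxy member.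

Now I look at each transition state, one member beside the other. Bond orders are Wiberg bond orders in the IAO basis and charges are IAO charges, at B3LYP-D3(BJ)/def2-SVP. The bond to ask about is the one that breaks. In the optimised saddle points, C2-C8 at the transition state of the trifluoromethoxy member, 2.08 Å, and that bond at the transition state of the bromo member, 2.09 Å, are about the same.

Next I go to the carbon that carries the change. The charge on C8 at the transition state of the bromo member, -0.03 e, is more negative than that at the transition state of the trifluoromethoxy member, 0.21 e. The other end of the breaking bond is C2. The charge on C2 at the transition state of the trifluoromethoxy member, -0.37 e, is more negative than that at the transition state of the bromo member, -0.34 e.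

Where on the path does each saddle point stand? The transition state is central in both members.

Where does the step end? The reaction energy in electronic energy between the separate, relaxed molecules of the two sides at ωB97M-V/def2-TZVP//B3LYP-D3(BJ)/def2-SVP in the gas phase for the trifluoromethoxy member, -1.8 kcal/mol, is lower than that for the bromo member, 1.5 kcal/mol.

Finally I look at the two barriers at the level of the geometries. The barrier in electronic energy above the reactant at its lowest located minimum at B3LYP-D3(BJ)/def2-SVP in the gas phase for the bromo member, 31.0 kcal/mol, is higher than that for the trifluoromethoxy member, 27.1 kcal/mol.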